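Both paths start from the same two molecules, `C/[N+:2]([O-:4])=[CH:8]/C1CC1` and `FC(F)(F)[C:5]#[CH:9]`, and both end in a five-membered ring built from N2, O4, C8 and the two alkyne carbons, C5 and C9. In the first molecule N2 carries a methyl group and a formal positive charge, O4 carries a formal negative charge, and C8 carries one hydrogen and a cyclopropyl group. In the second, C9 is the terminal carbon with its hydrogen, and C5 carries the trifluoromethyl group. Some changes are common to the two paths: C8-N2 drops to a single bond, and the triple bond of the alkyne ends as the double bond of the ring. The methyl group stays on N2, the cyclopropyl group on C8 and the trifluoromethyl group on C5. Each path is one reaction step, and at its transition state the reacting atoms form a ring of five atoms.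

The fork lies in which alkyne carbon goes to which end of the first molecule. On the substituted carbon at oxygen path, `C/[N+:2]([O-:4])=[CH:8]/C1CC1.FC(F)(F)[C:5]#[CH:9]>>C[N:2]1[O:4][C:5](C(F)(F)F)=[CH:9][C@H:8]1C1CC1`, the new bonds are C8-C9 and O4-C5, and the product `CN1OC(C(F)(F)F)=C[C@H]1C1CC1` has the trifluoromethyl group on the ring carbon bonded to oxygen. On the substituted carbon at carbon path, `C/[N+:2]([O-:4])=[CH:8]/C1CC1.FC(F)(F)[C:5]#[CH:9]>>C[N:2]1[O:4][CH:9]=[C:5](C(F)(F)F)[C@H:8]1C1CC1`, the new bonds are C8-C5 and O4-C9, and the product `C[N:2]1[O:4][CH:9]=[C:5](C(F)(F)F)[C@H:8]1C1CC1` has that group on the ring carbon bonded to C8, with a hydrogen on the carbon bonded to oxygen. Several questions are open. How far has each path come at its transition state? How high is each barrier? What differs between the two transition states, and how do the two products compare in energy?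

For the state of the bonds at the saddle point, the bond orders are of Wiberg's kind, in the IAO basis and the charges are IAO charges, at B3LYP-D3(BJ)/def2-SVP. Along the reaction coordinate, the transition state is early in both paths. The heights come next, and what follows is electronic energy at ωB97M-V/def2-TZVP on geometries from B3LYP-D3(BJ)/def2-SVP in the gas phase wherever nothing else is named, with each barrier counted from the separated molecules. Between the two orientations, going from the substituted carbon at oxygen path to the substituted carbon at carbon path lowers the barrier in electronic energy above the separated molecules at ωB97M-V/def2-TZVP//B3LYP-D3(BJ)/def2-SVP in the gas phase by 2.2 kcal/mol, from 8.5 kcal/mol to 6.3 kcal/mol. The substituted carbon at carbon path is favoured over the substituted carbon at oxygen path, of the paths computed.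

Which features of the two saddle points can be held side by side? The two paths are about the same in the mean share of their change in bond order that the two forming bonds have made, the charge on C8, the charge on O4 and the synchronicity, all at the transition state. The contrast lies in the alkyne carbons. On the substituted carbon at oxygen path, C9 is the carbon that meets C8, and C5 is the carbon that meets O4. How is charge shared between these two atoms at the saddle point? The optimised structure has a charge of -0.23 e on C9 at the transition state of the substituted carbon at oxygen path and a charge of -0.05 e on C5. On the substituted carbon at carbon path the roles are exchanged: C5 meets C8, and C9 meets O4. The computed structure of that path carries a charge of -0.20 e on C5 at the transition state of the substituted carbon at carbon path and a charge of -0.09 e on C9.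

The two products hold the same atoms and the same ring, and they differ in the position of the trifluoromethyl group alone. For these two products, the reaction energy in electronic energy between the separate, relaxed molecules of the two sides at ωB97M-V/def2-TZVP//B3LYP-D3(BJ)/def2-SVP in the gas phase on the substituted carbon at oxygen path, -54.4 kcal/mol, is higher than that on the substituted carbon at carbon path, -57.6 kcal/mol. The two saddle points can also be read on the energies of the geometry optimisation itself, and there the barrier in electronic energy above the separated molecules at B3LYP-D3(BJ)/def2-SVP in the gas phase on the substituted carbon at oxygen path, 4.2 kcal/mol, is higher than that on the substituted carbon at carbon path, 1.3 kcal/mol.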